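Take the step on the board: `C[C:5](C)=[C:3]=O.FC[C:2]#[CH:8]>>C[C:5]1(C)[C:3](=O)[CH:8]=[C:2]1CF`. Start with what you can read straight off the drawing, the groups on and next to the atoms that react. What does the ketene `C[C:5](C)=[C:3]=O` carry? C5 bears two methyl groups and no hydrogen, and a double bond joins it to C3. C3 bears the oxygen through a further double bond and has no other substituent. Now the partner, `FC[C:2]#[CH:8]`. A triple bond joins C2 and C8. C8 carries one hydrogen. C2 carries a fluoromethyl group, so the fluorine stands on the carbon next to C2, and neither C2 nor C8 has a fluorine of its own.

The step drawn here, read from left to right, is a [2+2] cycloaddition of a ketene with an alkyne to a cyclobutenone.

Which bonds change? Compare the two sides atom by atom, and read the product `C[C:5]1(C)[C:3](=O)[CH:8]=[C:2]1CF` with the labels in view. C5 is now bonded to C2, and C5-C2 is a new bond. C3 is now bonded to C8, and C3-C8 is a new bond too. So two bonds form, and no bond breaks outright. C5-C3 drops to a single bond. C8-C2 drops to a double bond. The product's ring has four members: C5, C3, C8 and C2.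

Where have the groups ended up? C5 is a ring carbon with both methyl groups on it, and it stands between C3 and C2. C3 keeps its oxygen, now as the ketone of the ring. C8 keeps its hydrogen, and C2 keeps its fluoromethyl group, with the ring's double bond running between those two atoms. Notice the pairing that the labels give you: the carbon with the two methyl groups meets the carbon with the fluoromethyl group, and the carbon with the oxygen meets the carbon with the hydrogen. So the methyl groups and the fluoromethyl group end up on neighbouring ring atoms.

And at the saddle point, how far have C5-C2 and C3-C8 come?

A bond's progress is the share made of its change in Wiberg bond order from end to end of the path; the energies, electronic, in the gas phase, at B3LYP-D3(BJ)/def2-SVP, count from the complex of the two partners. 26.1 kcal/mol is the barrier, -42.6 kcal/mol the reaction energy. The saddle point in numbers: C5-C2 2.88 Å (bond order 0.16) and C3-C8 1.73 Å (bond order 0.57). At the saddle point the two forming bonds have come 36% of their way on the mean; its class, 39 steps computed alike, has a median of 42%, with eight of ten from 29% to 46%: this step lies inside that span. Cut in two at their median reaction energy, -40.0 kcal/mol, these steps part so: the more downhill half has its saddle points at a median of 36%, the other half at 45%: in this class the bonds have come less far at the saddle points of the more downhill steps; this step is of the more downhill half. Its class beside two others computed alike, in the order of their median reaction energies; each gives that median and the median of how far the bonds have come at the saddle points: this step's class, 39 steps: -40.0 kcal/mol, 42%; a concerted [3,3] rearrangement of an O-allylic thiono compound to the S-allylic thiolo compound, 38 steps: -10.3 kcal/mol, 43%; an azide-tetrazole ring closure, 385 steps: +0.9 kcal/mol, 36%. Over the steps of this step's class the bond in C5-C2's place is the further along at the saddle point in 0 of every 100, the one in C3-C8's place in 97; in 3 the two are level or no call can be made; in this step C3-C8 is the further along. A next step of this step's class has 13 points to allow for around the class's median: eight of ten or more of its steps keep within that; less far the more downhill that next step is. At the more reliable ωB97M-V/def2-TZVP the median reaction energy for the azide-tetrazole ring closure would be about -5 kcal/mol in place of +0.9 kcal/mol, so over half of the steps counted for it are downhill, not uphill.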